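Student: Could you take me through this step atom by atom, and tell me what margin to keep on a further step of its class?

Tutor: Gladly. Take the step as drawn: `C[N+:2](=[CH2:6])[N-:1]C(=O)C(F)(F)F.CCOC(=O)[C:8]#[CH:3]>>CCOC(=O)[C:8]1=[CH:3][CH2:6][N:2](C)[N:1]1C(=O)C(F)(F)F`.

As drawn, from left to right, this step is a 1,3-dipolar cycloaddition of an azomethine imine to an alkyne.

Start with what sits on the reacting atoms. The reactant `C[N+:2](=[CH2:6])[N-:1]C(=O)C(F)(F)F` has a chain of three atoms at its reacting end: C6, N2 and N1. C6 is a methylene end, joined by a double bond to N2. N2 carries a formal positive charge and a methyl group. N1 carries a formal negative charge and a trifluoroacetyl group, whose carbonyl carbon stands right next to that nitrogen and bears a trifluoromethyl group.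

The other reactant, `CCOC(=O)[C:8]#[CH:3]`, is an alkyne with C3 and C8 joined by a triple bond. C3 is the terminal carbon and bears one hydrogen. C8 bears an ethyl ester group, attached through its carbonyl carbon.

The product, `CCOC(=O)[C:8]1=[CH:3][CH2:6][N:2](C)[N:1]1C(=O)C(F)(F)F`, is a single molecule holding a five-membered ring with two neighbouring nitrogens. Two bonds are new on this side. C6-C3 forms, linking the methylene end to the terminal alkyne carbon. N1-C8 forms, linking the negatively charged nitrogen to the carbon that bears the ester group. The formal charges on N1 and N2 are gone in the product. C6-N2 drops to a single bond, and C3-C8 drops to a double bond.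

The comparison is of electronic energies in the gas phase; a reaction energy is the difference between the separate, relaxed molecules of the two sides; the two levels differ in how the energy is computed, not in the structures: the geometries are those of B3LYP-D3(BJ)/def2-SVP.

This step's reaction energy reads -55.8 kcal/mol at B3LYP/def2-SVP and -64.7 kcal/mol at B3LYP-D3(BJ)/def2-SVP: the reaction energy shifts by -8.9 kcal/mol.

Over 137 counted steps of this class, the median shift is -7.9 kcal/mol and eight of ten fall between -9.4 kcal/mol and -6.8 kcal/mol; this step is among those counted and lies inside that span.

As to a further step of the class, the reaction energy at B3LYP-D3(BJ)/def2-SVP is estimated as the one at B3LYP/def2-SVP less 7.9 kcal/mol, give or take 1.5 kcal/mol (how far that span reaches from its median); such a margin covers the move from one level to the other and says nothing of the error left at the second.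

For this step the rule yields -55.8 kcal/mol less 7.9 kcal/mol, that is -63.7 kcal/mol; the value computed at B3LYP-D3(BJ)/def2-SVP is -64.7 kcal/mol, 1.0 kcal/mol away, inside the margin.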